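The reaction `C/[CH:4]=[C:2](\C)[C:8](N)=[O:3]>>C[C@H:4]1[O:3][C:8](N)=[C:2]1C` starts from one open-chain molecule, an unsaturated primary amide. C4 carries one hydrogen and a methyl group; C2 carries a methyl group and is bonded to the amide carbon C8; C8 carries the amino group and the carbonyl oxygen O3. The steps of one class all share one pattern of changing bonds between the same elements; in this step a carbon-oxygen bond forms, a carbon-carbon single bond becomes a double bond, a carbon-carbon double bond becomes a single bond and a carbon-oxygen double bond becomes a single bond; the members are steps that start from one molecule, taken from a public data set and computed anew. The class takes in which changing bonds share an atom and leaves out all else in a structure; in size the members go up to 9 non-hydrogen atoms. The reacting atoms lie along an unbranched chain that runs C4, C2, C8, O3. The alkene C2-C4 and the carbonyl group C8-O3 are joined through the single bond C8-C2, and this makes the chain a conjugated one. Its two end atoms, C4 and O3, share no bond in the reactant. In this step C4-O3 forms and closes a ring through C2 and C8. C2-C4 drops to a single bond, C8-O3 drops to a single bond, and C8-C2 rises to a double bond. In the product, C4 is a saturated stereocentre bearing hydrogen, a methyl group, O3 and C2. O3 is a ring ether oxygen, and the new double bond has the amino group and O3 on C8 and a methyl group on C2. Electronic energies in the gas phase, barriers from the minimum at the reactant end of the path; both levels on geometries from B3LYP-D3(BJ)/def2-SVP. At B3LYP/def2-SVP this step's barrier is 56.4 kcal/mol, at B3LYP-D3(BJ)/def2-SVP 57.1 kcal/mol: a move by +0.7 kcal/mol. Eight of ten of the 123 steps of its class computed alike show a move between -0.2 kcal/mol and +0.7 kcal/mol, with a median of +0.3 kcal/mol: this step lies at the upper edge of that span. A small median move, +0.3 kcal/mol: the allowance is what to mind; take the barrier at B3LYP/def2-SVP of a next step computed alike and add the median of its class; the barrier at B3LYP-D3(BJ)/def2-SVP should lie within 0.5 kcal/mol of that: eight of ten or more of the counted steps lay inside. With nothing added this step's barriers at B3LYP/def2-SVP and at B3LYP-D3(BJ)/def2-SVP lie 0.7 kcal/mol apart; the sum with the median, 56.7 kcal/mol, is 0.4 kcal/mol off, within the allowance. This step is one of the 123 steps counted.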